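Two bonds have to be made in `Fc1c(F)c(F)c([N:5]=[N+:8]=[N-:2])c(F)c1F.CCO[C:4](C)=[CH2:6]>>CCO[C@@:4]1(C)[N:2]=[N:8][N:5](c2c(F)c(F)c(F)c(F)c2F)[CH2:6]1`: N5-C6 and N2-C4. As drawn, from left to right, this step is a 1,3-dipolar cycloaddition of an azide to an alkene. N5 is the azide nitrogen that carries the aryl ring with its five fluorine atoms, N8 is the central nitrogen and N2 the terminal one. On the alkene, C6 is the methylene end, while C4 bears the ethoxy group and the methyl group. In the product N5 is bound to C6 and N2 to C4, so a five-membered ring closes through N2, N8, N5, C6 and C4. None of the drawn bonds is broken outright; N5-N8 drops to a single bond, and C6-C4 drops to a single bond.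

The saddle point and the minima on both sides were optimised at B3LYP-D3(BJ)/def2-SVP in the gas phase. At the saddle point the reacting atoms form a ring of five atoms. Three further levels enter as single points on those structures. How far does each of them differ from the geometry's own level? And how high is the barrier at each? Unless the sentence names something else, read every energy as electronic energy at B3LYP-D3(BJ)/def2-SVP in the gas phase and every barrier as measured from the separated molecules.

The series opens with two levels whose names differ in the basis set alone. With B3LYP-D3(BJ)/def2-SVP as the reference, B3LYP/6-31G(d)//B3LYP-D3(BJ)/def2-SVP gives a barrier, counted from the separated molecules, that is 5.2 kcal/mol higher, in electronic energy in the gas phase (this shift includes the effect of dropping the dispersion correction). The second of the pair is next: with B3LYP-D3(BJ)/def2-SVP as the reference, B3LYP/def2-SVP//B3LYP-D3(BJ)/def2-SVP gives a barrier, counted from the separated molecules, that is 7.2 kcal/mol higher, in electronic energy in the gas phase. The third level carries another functional and another basis set. With B3LYP-D3(BJ)/def2-SVP as the reference, PBE0-D3(BJ)/def2-TZVP//B3LYP-D3(BJ)/def2-SVP gives a barrier, counted from the separated molecules, that is 3.8 kcal/mol higher, in electronic energy in the gas phase.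

With the shifts stated, the barriers themselves come in the same order. In the calculation, keeping the structures of the saddle point and of the minima on both sides as B3LYP-D3(BJ)/def2-SVP gave them, the barrier in electronic energy above the separated molecules in the gas phase is 17.3 kcal/mol at B3LYP-D3(BJ)/def2-SVP, 22.5 kcal/mol at B3LYP/6-31G(d), 24.5 kcal/mol at B3LYP/def2-SVP and 21.1 kcal/mol at PBE0-D3(BJ)/def2-TZVP.

The energy of the whole step, from the separated reactants to the relaxed product, remains. The calculation assigns the step a -24.0 kcal/mol reaction energy between the separate, relaxed molecules of the two sides, in electronic energy at B3LYP-D3(BJ)/def2-SVP in the gas phase. The series of single points opens with a -19.2 kcal/mol reaction energy between the separate, relaxed molecules of the two sides, in electronic energy at B3LYP/6-31G(d)//B3LYP-D3(BJ)/def2-SVP in the gas phase. Next in the series stands a -17.2 kcal/mol reaction energy between the separate, relaxed molecules of the two sides, in electronic energy at B3LYP/def2-SVP//B3LYP-D3(BJ)/def2-SVP in the gas phase. The series closes with a -26.0 kcal/mol reaction energy between the separate, relaxed molecules of the two sides, in electronic energy at PBE0-D3(BJ)/def2-TZVP//B3LYP-D3(BJ)/def2-SVP in the gas phase.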